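`F[C:1]F.CC(C)(C)OC(=O)[C:9](C)=[CH2:7]`

Two bonds have to be made here, C1-C7 and C1-C9, and both start from the same carbon, C1. None has to be broken outright, but C7-C9 drops to a single bond. The reaction as drawn is `F[C:1]F.CC(C)(C)OC(=O)[C:9](C)=[CH2:7]>>CC(C)(C)OC(=O)[C@:9]1(C)[C:1](F)(F)[CH2:7]1`.

As drawn, from left to right, this step is an addition of a singlet carbene to an alkene (cyclopropanation).

On the left, `F[C:1]F` is the whole carbene: C1 carries its two fluorines and no other group. The alkene is `[CH2:7]=[C:9](C)C(=O)OC(C)(C)C`. Its two reacting carbons, C7 and C9, are not alike. C7 is a bare methylene end with two hydrogens, and C9 carries a methyl group and the tert-butyl ester group. On the right stands `CC(C)(C)OC(=O)[C@@]1(C)CC1(F)F`, a cyclopropane. One ring carbon holds the two fluorines, one is the methylene, and one holds the methyl group and the ester group. The ester group takes part in none of the drawn bond changes: its carbonyl and its tert-butyl oxygen stay as drawn on both sides of the arrow.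

A chemist planning this step wants three things from a calculation: the distances from C1 to the two alkene carbons along the way, the height of the climb, and the energy of the whole step. Unless something else is named, an energy here is an electronic energy at B3LYP-D3(BJ)/def2-SVP in the gas phase, and a barrier is counted from the complex of the two partners. Bond orders are Wiberg bond orders in the IAO basis.

Take C1 and its distances to C7 and C9: the point at 3% of the stretch of the path in which the bonds change has an electronic energy at B3LYP-D3(BJ)/def2-SVP in the gas phase of 1.6 kcal/mol above the complex of the two partners, with 2.63 Å for C1-C7 (bond order 0.08), 2.95 Å for C1-C9 (0.06).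

Where does the transition state lie on this path? The transition state lies at 36% of the stretch of the path in which the bonds change. How high is the climb to it? The calculation puts the climb at a 4.4 kcal/mol barrier above the complex of the two partners, in electronic energy at B3LYP-D3(BJ)/def2-SVP in the gas phase, beside a 9.9 kcal/mol barrier above the complex of the two partners, in electronic energy at ωB97M-V/def2-TZVP//B3LYP-D3(BJ)/def2-SVP in the gas phase. How far have the bond changes come at the transition state? Judged by how far the bond changes have come at the transition state, 34% on average (under 40% early, over 60% late), the transition state is early; the per cent of the stretch says where it lies on the way, which is another measure. Along the path the bonds change in one stage.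

Beyond the transition state, C1 is again the atom to watch, with C1-C7 and C1-C9: the point at 77% of the stretch of the path in which the bonds change has an electronic energy at B3LYP-D3(BJ)/def2-SVP in the gas phase of 14.2 kcal/mol below the complex of the two partners, with 1.48 Å for C1-C7 (bond order 1.01), 2.09 Å for C1-C9 (0.57).

The path goes on beyond the point at 77% of that stretch: the energy there is still 34.4 kcal/mol above the minimum at the product end of the path. The step has a reaction energy of -48.6 kcal/mol between the minima at the two ends of the path, in electronic energy at B3LYP-D3(BJ)/def2-SVP in the gas phase.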